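`c1coc([C:2](=[O:4])[SiH3:5])n1`

Si5-O4 and Si5-C2 are the bonds to look for in `c1coc([C:2](=[O:4])[SiH3:5])n1>>c1coc([C:2][O:4][SiH3:5])n1`.

As drawn, from left to right, this step is a 1,2-shift of silicon from carbon to oxygen in an acylsilane.

What is the molecule on the left? It is an acylsilane whose carbonyl carbon C2 bears a silyl group through Si5, with three hydrogens on that silicon. C2 also bears an oxazole ring, joined at the ring carbon that stands between the ring oxygen and the ring nitrogen.

Which of the two bonds is new, and which is gone? Si5-O4 forms, between the silicon and the carbonyl oxygen. Si5-C2 breaks, and C2 keeps no bond to silicon.

What is the molecule on the right? It is a siloxycarbene. C2-O4 drops to a single bond, and O4 now bridges C2 and Si5. C2 is drawn neutral, with no hydrogen on it and no double bond at it.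

Each reaction energy is the difference between the reactant and the product, each at its lowest located minimum: what the product side has, less what the reactant side has; in this class one molecule becomes another; the geometries, the harmonic frequencies and the energies all come from one level, B3LYP-D3(BJ)/def2-SVP in the gas phase; 298.15 K, every species an ideal gas at 1 atm. The correction of this step is -0.6 kcal/mol: its reaction energy is 34.6 kcal/mol in electronic energy and 34.0 kcal/mol in free energy. -0.3 kcal/mol is the entropy term by itself: with the count of molecules unchanged, translation carries over and rotation nearly so; the rest of the correction, -0.3 kcal/mol, is zero-point energy and thermal enthalpy. Over all 14,077 computed steps in which one molecule becomes another, whatever their class, none larger than 26 non-hydrogen atoms, the middle one of the corrections is 0.0 kcal/mol; four in five stay between -1.7 kcal/mol and +2.8 kcal/mol; where no class is known, nothing is added to the electronic reaction energy; keep a margin of 2.8 kcal/mol. Narrowed to this class (105 counted steps) the median correction is -0.8 kcal/mol and four in five fall between -1.5 kcal/mol and -0.1 kcal/mol; the step told here stands inside that range. On a further step of the class the estimate of the reaction energy in free energy is its electronic reaction energy less 0.8 kcal/mol, give or take 0.7 kcal/mol, that range's farthest reach from its median; it is the correction's spread that the margin measures: how accurate the reaction energy is at this level is another matter. Here the rule by the count of molecules leaves 34.6 kcal/mol as it stands, and the calculation gives 34.0 kcal/mol: a gap of 0.6 kcal/mol, inside that rule's margin of 2.8 kcal/mol. Worked with the class's median, 34.6 kcal/mol less 0.8 kcal/mol comes to 33.8 kcal/mol, 0.2 kcal/mol from the computed 34.0 kcal/mol, inside the class's margin of 0.7 kcal/mol; of the two the class's rule lands nearer.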